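How does `C#[N+][CH2-]` add to `C=CC1CC1`: which end goes to which carbon, and how high is the barrier each way?

Let us start from the drawing, before any calculation comes in. Look at the labelled structures, `[CH:7]#[N+:3][CH2-:6]` and `C1CC1[CH:1]=[CH2:4]`. In the first, the nitrogen N3 carries a formal positive charge and stands between two carbons. One of them is C7, which bears one hydrogen and is triply bonded to N3. The other is C6, a methylene end with a formal negative charge. In the second molecule, the double bond joins C1, which carries the cyclopropyl ring, to C4, a bare methylene end.

Each end of the first molecule has to find one end of that double bond, and there are two ways to pair them. Path 1 is `[CH:7]#[N+:3][CH2-:6].C1CC1[CH:1]=[CH2:4]>>C1CC1[C@@H:1]1[CH2:6][N:3]=[CH:7][CH2:4]1`, and its new bonds are C7-C4 and C6-C1. Path 2 is `[CH:7]#[N+:3][CH2-:6].C1CC1[CH:1]=[CH2:4]>>C1CC1[C@@H:1]1[CH:7]=[N:3][CH2:6][CH2:4]1`, and its new bonds are C7-C1 and C6-C4. Two bonds form on each path, and on each path C4-C1 drops to a single bond. Both products hold a five-membered ring with one carbon-nitrogen double bond. In `[CH:7]1=[N:3][CH2:6][C@@H:1](C2CC2)[CH2:4]1`, the ring carbon C1 is bonded to the methylene carbons C6 and C4. In `[CH:7]1=[N:3][CH2:6][CH2:4][C@@H:1]1C1CC1`, C1 is bonded to C7 and C4 instead.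

Now, what might one foresee from these structures alone? The forecaster reasoned that C6 would be the electron-rich end and should lead the bond formation. It expected C6 to reach toward C4, the more accessible alkene carbon, while C7 would close onto C1. The forecaster thought that the cyclopropyl ring should stabilize an electron deficiency left on C1 along that route, but that premise is mistaken: attack on C4 by an electron-rich end would leave C1 with extra electron density. In the forecaster's picture, path 1 would reverse these roles, with C6 approaching the substituted carbon and C4 left with no group to stabilize it. The forecaster expected that path 2 would have the lower barrier.

Here the level is ωB97M-V/def2-TZVP//B3LYP-D3(BJ)/def2-SVP in the gas phase, energies are told in electronic energy and a barrier is measured from the separated molecules, save where something else is named. On the two barriers, the blind forecast that path 2 would have the lower barrier does not hold: the barrier in electronic energy above the separated molecules at ωB97M-V/def2-TZVP//B3LYP-D3(BJ)/def2-SVP in the gas phase on path 1, 8.8 kcal/mol, and that on path 2, 8.5 kcal/mol, are about the same.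

Let us walk to each saddle point and see what its structure looks like. Begin with path 1 and the two distances across which the new bonds are forming. C6-C1 at the transition state of path 1, 2.47 Å, is longer than C7-C4, 2.39 Å. Distances alone leave open how much bonding has developed, and for that we need one convention: bond orders are Wiberg bond orders in the IAO basis, at B3LYP-D3(BJ)/def2-SVP. How far have the two bonds come on this path? C7-C4 has made 27% of its change in bond order at the transition state of path 1, and C6-C1 has made 25% of its change in bond order. Put side by side, at the transition state of path 1, C7-C4 and C6-C1 are about equally far along.

Path 2 gets the same two questions, in the same sequence. For its distances, C7-C1 at the transition state of path 2, 2.43 Å, and C6-C4, 2.43 Å, are about the same. Now its bond orders: C7-C1 has made 24% of its change in bond order at the transition state of path 2, and C6-C4 has made 27% of its change in bond order. Setting that pair next to each other, at the transition state of path 2, C6-C4 and C7-C1 are about equally far along.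

Where on the way from reactants to products do these two saddle points stand? In the calculation, the transition state is early in both paths.

Next, set the two barriers against each other from their common zero. The barrier in electronic energy above the separated molecules at ωB97M-V/def2-TZVP//B3LYP-D3(BJ)/def2-SVP in the gas phase of path 2 and that of path 1 lie 0.3 kcal/mol apart, which counts as about the same. Path 2 and path 1 lie too close to name a winner.

What about the two ends of the reaction, the separate molecules on each side? For these, the reaction energy in electronic energy between the separate, relaxed molecules of the two sides at ωB97M-V/def2-TZVP//B3LYP-D3(BJ)/def2-SVP in the gas phase on path 1, -75.7 kcal/mol, and that on path 2, -75.4 kcal/mol, are about the same. And what do the barriers look like at the level used for the geometries? There, the barrier in electronic energy above the separated molecules at B3LYP-D3(BJ)/def2-SVP in the gas phase on path 1, 6.2 kcal/mol, and that on path 2, 6.1 kcal/mol, are about the same.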